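Notes to self on what the word barrier covers for this cycloaddition, `Clc1ccc([CH:7]=[N+:2]=[N-:8])cc1.CS[CH:1]=[CH2:9]>>CS[C@H:1]1[C@H:7](c2ccc(Cl)cc2)[N:2]=[N:8][CH2:9]1`.

Start with the drawing. In `Clc1ccc([CH:7]=[N+:2]=[N-:8])cc1` the carbon C7 carries one hydrogen and the para-chlorophenyl ring, and is joined to N2, which bears the formal positive charge; the end nitrogen N8 bears the formal negative charge. In `CS[CH:1]=[CH2:9]` the carbon C1 carries the methylthio group, and C9 is a plain methylene end. The product `CS[C@H:1]1[C@H:7](c2ccc(Cl)cc2)[N:2]=[N:8][CH2:9]1` has C7 joined to C1 and N8 joined to C9, so a ring closes. C7-C1 forms and N8-C9 forms. C1-C9 drops to a single bond, and C7-N2 drops to a single bond. At the saddle point the reacting atoms make a ring of five atoms. The aryl group and the methylthio group end up on neighbouring ring carbons.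

Questions to carry along: how high is the saddle point, and how does that height depend on the kind of energy quoted and on the level used?

Convention for these notes: energies are given in electronic energy at ωB97M-V/def2-TZVP//B3LYP-D3(BJ)/def2-SVP in the gas phase, unless something else is named, and a barrier is counted from the separated molecules. For the bare climb the calculation gives a barrier in electronic energy above the separated molecules at ωB97M-V/def2-TZVP//B3LYP-D3(BJ)/def2-SVP in the gas phase that comes to 18.9 kcal/mol.

Now the kinds of energy, one at a time. With vibrations at their lowest level counted in, going from electronic energy to electronic energy with zero-point energy at B3LYP-D3(BJ)/def2-SVP in the gas phase raises the barrier, counted from the separated molecules, by 1.1 kcal/mol. Next, going from electronic energy to enthalpy at B3LYP-D3(BJ)/def2-SVP in the gas phase moves the barrier, counted from the separated molecules, by 0.7 kcal/mol, which counts as about the same. The free energy is the step to watch: going from electronic energy to free energy (harmonic, 1 atm) at B3LYP-D3(BJ)/def2-SVP in the gas phase raises the barrier, counted from the separated molecules, by 13.2 kcal/mol. On the home single points this appears as a barrier in free energy (harmonic, 1 atm) above the separated molecules at ωB97M-V/def2-TZVP//B3LYP-D3(BJ)/def2-SVP in the gas phase that comes to 32.1 kcal/mol.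

The standard state of a free energy for dissolved species is the reference concentration, one mole per litre, at which every species is taken, in place of the reference pressure used for a gas. With that reference, the computed value is a barrier in free energy (harmonic, 1 M) above the separated molecules at ωB97M-V/def2-TZVP//B3LYP-D3(BJ)/def2-SVP in the gas phase that comes to 30.2 kcal/mol.

Then the level, on unchanged geometries. Side by side, the barrier in electronic energy above the separated molecules in the gas phase, always with the saddle point and the minima on both sides as optimised at B3LYP-D3(BJ)/def2-SVP, comes to 14.8 kcal/mol at B3LYP-D3(BJ)/def2-SVP, 17.5 kcal/mol at B3LYP-D3(BJ)/def2-TZVP, 16.3 kcal/mol at PBE0-D3(BJ)/def2-TZVP and 18.9 kcal/mol at ωB97M-V/def2-TZVP. Against the geometry's own level, set against B3LYP-D3(BJ)/def2-SVP, B3LYP-D3(BJ)/def2-TZVP//B3LYP-D3(BJ)/def2-SVP raises the barrier, counted from the separated molecules, by 2.7 kcal/mol, both in electronic energy in the gas phase. Likewise, set against B3LYP-D3(BJ)/def2-SVP, PBE0-D3(BJ)/def2-TZVP//B3LYP-D3(BJ)/def2-SVP raises the barrier, counted from the separated molecules, by 1.5 kcal/mol, both in electronic energy in the gas phase.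

One entry left, the other treatment of the low modes, for which the optimised structures yield a barrier in free energy (low modes after Grimme, 1 atm) above the separated molecules at ωB97M-V/def2-TZVP//B3LYP-D3(BJ)/def2-SVP in the gas phase that comes to 33.5 kcal/mol.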